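Start with what sits at the reacting atoms, and read it off the reaction as drawn: `FC(F)(F)C(F)(F)[C@H:5]1[CH:8]=[CH:2][CH:3]=[CH:4]1>>FC(F)(F)C(F)(F)[C:5]1=[CH:8][CH:2]=[CH:3][CH2:4]1`. As drawn, from left to right, this step is a [1,5]-sigmatropic hydrogen shift.

What do you see at C5? It is the one saturated carbon of a five-membered ring, and it bears H5 and a pentafluoroethyl group: a difluorinated carbon joined to C5, with a trifluoromethyl group at its other end. What stands next to C5? Two ring carbons, C4 and C8, and each of them bears one hydrogen. C8 is double-bonded to C2, C4 is double-bonded to C3, and C2 and C3 are joined by a single bond, each with one hydrogen of its own. So the reactant is a cyclopentadiene with the fluorinated chain on its saturated carbon.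

Which atom takes H5? C4, a direct neighbour of C5 in the ring. The H5-C5 bond breaks and the H5-C4 bond forms. What becomes of the double bonds? C5-C8 rises to a double bond, and C2-C3 rises to a double bond. C8-C2 drops to a single bond, and C3-C4 drops to a single bond. No bond of the pentafluoroethyl group changes.

What is new in the product? C4 is now the saturated carbon of the ring, a methylene that bears the former H5 beside its original hydrogen. C5 holds the pentafluoroethyl group and no hydrogen, and it now stands in a double bond to C8. The five-membered ring itself stays intact.

B3LYP-D3(BJ)/def2-SVP, gas phase, for energies, geometries and harmonic frequencies alike; in this class one molecule passes through the saddle point, and both barriers count from the reactant at its lowest located minimum. Added here is the change in zero-point energy, the energy that a molecule's vibrations keep even at absolute zero. In electronic energy 25.9 kcal/mol, with zero-point energy 23.6 kcal/mol: this reaction's correction comes to -2.3 kcal/mol. 610 reactions of the class are counted: their median correction is -3.0 kcal/mol, and four of five run from -3.5 kcal/mol to -2.4 kcal/mol. Among these reactions a correction of -3.0 kcal/mol brought the electronic barrier to the one with zero-point energy, within a margin of 0.6 kcal/mol, in at least four cases in five. Here: 22.9 kcal/mol with the median correction, 23.6 kcal/mol by the calculation: 0.7 kcal/mol apart, outside the margin.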